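A review of this case starts with the drawn step: `N#CC[C:7]#[N+:4][S-:2].C[C:1](C)=[N:5]C1CC1>>C[C:1]1(C)[C:7](CC#N)=[N:4][S:2][N:5]1C1CC1`. In the partner that holds sulfur, C7 carries a methylene group, and that methylene group bears a cyano group. C7 is joined by a triple bond to N4, which has the formal positive charge, and N4 is joined to S2, which has the formal negative charge. In the other partner, C1 carries two methyl groups and is double-bonded to N5, and N5 bears a cyclopropyl group. C7-C1 forms and S2-N5 forms, so a five-membered ring closes, with C1, C7, N4, S2 and N5 as its members. C1-N5 drops to a single bond, and C7-N4 is drawn as a double bond in the product.

The step drawn here, read from left to right, is a 1,3-dipolar cycloaddition of a nitrile sulfide to an imine. This way round is one of two ways in which these two partners could add; calculation alone does not settle which way such partners take in an experiment.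

The saddle point and the minima on both sides were optimised at B3LYP-D3(BJ)/def2-SVP, and every other level discussed here is a single point on those structures. How high is the barrier at the level of the geometry, and what reaction energy comes with it? How far do both numbers differ from level to level on these structures?

Unless something else is named, barriers are counted from the separated molecules and given in electronic energy, in the gas phase, at B3LYP-D3(BJ)/def2-SVP. On this footing the calculation arrives at a barrier that comes to 10.6 kcal/mol in electronic energy above the separated molecules at B3LYP-D3(BJ)/def2-SVP in the gas phase. The step as a whole has a reaction energy that comes to -32.4 kcal/mol in electronic energy between the separate, relaxed molecules of the two sides at B3LYP-D3(BJ)/def2-SVP in the gas phase.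

The single points come next, one level at a time. The structures then carry a barrier that comes to 22.2 kcal/mol in electronic energy above the separated molecules at B3LYP/def2-SVP//B3LYP-D3(BJ)/def2-SVP in the gas phase. For the step as a whole there is a reaction energy that comes to -19.7 kcal/mol in electronic energy between the separate, relaxed molecules of the two sides at B3LYP/def2-SVP//B3LYP-D3(BJ)/def2-SVP in the gas phase. At B3LYP-D3(BJ)/def2-SVP, in electronic energy, the D3(BJ) dispersion term lowers the barrier, counted from the separated molecules, by 11.6 kcal/mol.

Another single point comes next. The saddle point now stands at a barrier that comes to 22.5 kcal/mol in electronic energy above the separated molecules at B3LYP/6-31G(d)//B3LYP-D3(BJ)/def2-SVP in the gas phase. Between the two sides lies a reaction energy that comes to -19.7 kcal/mol in electronic energy between the separate, relaxed molecules of the two sides at B3LYP/6-31G(d)//B3LYP-D3(BJ)/def2-SVP in the gas phase. From B3LYP-D3(BJ)/def2-SVP to B3LYP/6-31G(d)//B3LYP-D3(BJ)/def2-SVP the barrier, counted from the separated molecules, rises by 11.9 kcal/mol; both barriers are in electronic energy in the gas phase.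

A further single point stands on the same structures. These single points yield a barrier that comes to 13.5 kcal/mol in electronic energy above the separated molecules at B3LYP-D3(BJ)/def2-TZVP//B3LYP-D3(BJ)/def2-SVP in the gas phase. The step as a whole comes with a reaction energy that comes to -30.4 kcal/mol in electronic energy between the separate, relaxed molecules of the two sides at B3LYP-D3(BJ)/def2-TZVP//B3LYP-D3(BJ)/def2-SVP in the gas phase. From B3LYP-D3(BJ)/def2-SVP to B3LYP-D3(BJ)/def2-TZVP//B3LYP-D3(BJ)/def2-SVP the barrier, counted from the separated molecules, rises by 2.9 kcal/mol; both barriers are in electronic energy in the gas phase.

One level remains, and it differs from the geometry's own in both functional and basis set. On the same structures it yields a barrier that comes to 16.5 kcal/mol in electronic energy above the separated molecules at M06-2X/6-311+G(d,p)//B3LYP-D3(BJ)/def2-SVP in the gas phase. Its figure for the step as a whole is a reaction energy that comes to -37.1 kcal/mol in electronic energy between the separate, relaxed molecules of the two sides at M06-2X/6-311+G(d,p)//B3LYP-D3(BJ)/def2-SVP in the gas phase. From B3LYP-D3(BJ)/def2-SVP to M06-2X/6-311+G(d,p)//B3LYP-D3(BJ)/def2-SVP the barrier, counted from the separated molecules, rises by 5.9 kcal/mol; both barriers are in electronic energy in the gas phase.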